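The forecaster saw the two structures, the bonds that change, the level, the medium and what was asked. It saw no number of the calculation: no length, no bond order, no energy.

The step is `C/[N:2]=[CH:9]/[O:4][c:1]1ccc(Oc2ccccc2)cn1>>C[N:2]([CH:9]=[O:4])[c:1]1ccc(Oc2ccccc2)cn1`.

The step drawn here, read from left to right, is a Chapman rearrangement.

The reactant carries a six-membered ring with one ring nitrogen, and a phenoxy group stands on that ring. C1 lies next to the ring nitrogen and carries O4. O4 is joined to C9, and C9 is double-bonded to N2, which bears a methyl group. In the product N2 carries the ring, the methyl group and C9, and C9 is double-bonded to O4. C1-N2 forms and C1-O4 breaks. O4-C9 rises to a double bond, and C9-N2 drops to a single bond.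

From the structures alone the forecaster reasoned that N2 would act as the nucleophile at C1 and that O4 would be the leaving group. It pictured C1 bridging the two heteroatoms in a cramped transition state. The forecaster expected the ring nitrogen to make C1 electron poor and to take up the negative charge building in the ring. That should make the step feasible. The forecaster reasoned that the barrier should come from both bonds to C1 being partly made and partly broken at once, and it guessed a definite figure from that. At the transition state the forecaster expected C1 to be roughly equidistant from N2 and O4. It expected both bonds to be stretched, with C1-N2 a little longer than C1-O4. The forecaster judged that the transition state would be central on the path.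

The calculation locates a saddle point with a single imaginary frequency of 573i cm-1. Take the bond that forms. The optimised product has a C1-N2 distance of 1.42 Å at the product end of the path, and the saddle structure has a C1-N2 distance of 1.85 Å at the transition state. The forecast of 1.98 Å for C1-N2 proved 0.13 Å too long, which counts as a hit.

Next comes the bond that breaks. It starts from a C1-O4 distance of 1.38 Å at the reactant end of the path, and the saddle structure has a C1-O4 distance of 1.73 Å at the transition state. The forecast of 1.92 Å for C1-O4 proved 0.19 Å too long.

Bond orders are Wiberg bond orders in the IAO basis and charges are IAO charges, at B3LYP-D3(BJ)/def2-SVP. The saddle structure shows C1-N2 with a bond order of 0.48 at the transition state and C1-O4 with a bond order of 0.53. C9 stays bonded to both heteroatoms, with O4-C9 with a bond order of 1.31 and C9-N2 with a bond order of 1.60.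

How far along the path does this structure stand? C1-N2 has made 45% of its change in bond order, and C1-O4 has made 44% of its change in bond order. On average the two forming and breaking bonds stand at 45% of their change in bond order. The blind forecast that the transition state would be central holds: the saddle point is central. At the transition state, C1-N2 and C1-O4 are about equally far along, with a synchronicity of 0.99 at the transition state. Along the path the bonds change in one stage. In the motion across the saddle point, C1-N2 makes up 42% of the stretching of the two forming and breaking bonds in the imaginary mode, and C1-O4 makes up 58% of the stretching of the two forming and breaking bonds in the imaginary mode.

Now the two heteroatoms. N2 has -0.31 e on N2 at the reactant end of the path and -0.23 e on N2 at the transition state. O4 has -0.32 e on O4 at the reactant end of the path and -0.39 e on O4 at the transition state.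

What remains is the energy of the step. For the energies, here the level is ωB97M-V/def2-TZVP//B3LYP-D3(BJ)/def2-SVP in the gas phase, energies are told in electronic energy and a barrier is measured from the minimum at the reactant end of the path, save where something else is named. The calculation gives a -20.8 kcal/mol reaction energy between the minima at the two ends of the path, in electronic energy at ωB97M-V/def2-TZVP//B3LYP-D3(BJ)/def2-SVP in the gas phase. The climb comes out as a 40.9 kcal/mol barrier above the minimum at the reactant end of the path, in electronic energy at ωB97M-V/def2-TZVP//B3LYP-D3(BJ)/def2-SVP in the gas phase. The blind forecast of 31.0 kcal/mol for the barrier in electronic energy above the minimum at the reactant end of the path at ωB97M-V/def2-TZVP//B3LYP-D3(BJ)/def2-SVP in the gas phase proved 9.9 kcal/mol too low.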